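`FC(F)(F)[C:2]#[N+:3][O-:8].FC(F)(F)Oc1ccc([C:4]#[N:6])cc1>>FC(F)(F)Oc1ccc(-[c:4]2[o:8][n:3][c:2](C(F)(F)F)[n:6]2)cc1`

`[CH:2]#[N+:3][O-:8].FC(F)(F)Oc1ccc([C:4]#[N:6])cc1>>FC(F)(F)Oc1ccc(-[c:4]2[o:8][n:3][cH:2][n:6]2)cc1`

Each of the two reactions drawn here, read from left to right, is a 1,3-dipolar cycloaddition of a nitrile oxide to a cyano group.

Same in both: the cyano partner, a benzene ring with a cyano group (C4 triple-bonded to N6) and, para to it, a trifluoromethoxy group. Also the same is the three-atom chain of the nitrile oxide: C2 triple-bonded to N3, N3 with the formal plus charge, O8 with the formal minus charge.

Bonds, for both reactions: two bonds form, C2-N6 and O8-C4. So the end carbon of the nitrile oxide joins the cyano nitrogen, and its oxygen joins the cyano carbon. Nothing is drawn as breaking. C2-N3 drops to a double bond, and so does N6-C4; each is drawn triple on the left and double in the new ring.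

The one change is the group on C2. The trifluoromethyl member has a trifluoromethyl group there; the hydrogen member has a hydrogen. Either way, the group sits directly on a reacting atom, one that gains a bond through C2-N6.

Products: each is an oxadiazole, a five-membered ring running C4, O8, N3, C2, N6 and back to C4. The benzene ring hangs on C4, and the varied group stays on C2.

One set of geometries, from B3LYP-D3(BJ)/def2-SVP, serves both levels; a barrier means, for both members, the height above the separated molecules; two barriers that lie 1.0 kcal/mol or less apart count as too close to call; the kind of energy and the medium stay the same throughout: electronic energy, in the gas phase.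

At B3LYP-D3(BJ)/def2-SVP, the trifluoromethyl member has a barrier of 9.5 kcal/mol and the hydrogen member one of 11.8 kcal/mol; the gap is 2.3 kcal/mol, and the lower barrier is the trifluoromethyl member's.

The trifluoromethyl member comes to a barrier of 12.1 kcal/mol at B3LYP-D3(BJ)/def2-TZVP, the hydrogen member to one of 14.1 kcal/mol; between the two lies a gap of 2.0 kcal/mol, the trifluoromethyl member being the lower.

With the change of level the trifluoromethyl member's barrier moves by +2.6 kcal/mol and the hydrogen member's by +2.3 kcal/mol: the gap (the hydrogen member's barrier less the trifluoromethyl member's) goes from +2.3 kcal/mol to +2.0 kcal/mol and so moves by 0.3 kcal/mol.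

Among 60 counted pairs that 45 reactions of the class form, a barrier's move has a median size of 2.6 kcal/mol, a gap's move one of 0.3 kcal/mol, and eight of ten gaps move by no more than 0.6 kcal/mol; of the 44 pairs whose gap is called at B3LYP-D3(BJ)/def2-SVP, the order at B3LYP-D3(BJ)/def2-TZVP is the same in 41, the reverse in none and too close to call in 3; the count takes in this pair too.

If a further pair of this class is in question, the estimate of the gap at B3LYP-D3(BJ)/def2-TZVP is the gap at B3LYP-D3(BJ)/def2-SVP, to within 0.6 kcal/mol in eight cases of ten; the barriers themselves move at least twice as far: 2.6 kcal/mol in the median against 0.3 kcal/mol; none of these numbers says how accurate either level is.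

Here the gap moves by 0.3 kcal/mol, which is within the allowance of 0.6 kcal/mol; and the order stands: the lower barrier is the trifluoromethyl member's at B3LYP-D3(BJ)/def2-SVP and at B3LYP-D3(BJ)/def2-TZVP.

How often such an estimate holds was counted on some computed cases of the class; for further cases it may hold less often.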